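A: Start with the ring as drawn, `O=C[c:8]1[cH:3][n:4][cH:2][nH:9]1`. It has five members. C8 carries the formyl group and is bonded to C3 and to N9, and N9 bears a hydrogen. C2 sits between the two nitrogens, N4 and N9.

B: And the product?

A: It is `[H]/[N:9]=[C:8](\C=O)[CH-:3][N+:4]#[CH:2]`, an open chain. C2-N9 breaks, and no new bond is drawn anywhere. N9 keeps its hydrogen and C8-N9 rises to a double bond. N4-C2 is drawn triple, with a formal positive charge on N4 and a formal negative charge on C3.

B: So one ring bond is cut and the rest is reshuffling. What would one expect from that alone?

A: The forecaster reasoned that the step gives up the stabilization of the ring and a strong carbon-nitrogen bond while separating charge. It expected the formyl group to help by spreading the negative charge from C3 through C8 (a mistake, since resonance through C8 carries that charge to N9, not into the formyl group), and it expected the new imine to recover some bonding. The forecaster judged that neither would pay for the loss of the ring, so the product should lie high above the reactant.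

B: Which would push the saddle point where?

A: The forecaster concluded that the transition state should look like the open form, with the breaking bond already long. With one cleavage and no intermediate in sight, it expected a single continuous passage. For the height it guessed a value of the kind seen for thermal openings of such azoles.

B: Then walk the path. Conventions, please.

A: On energies, unless something else is named, an energy here is an electronic energy at B3LYP-D3(BJ)/def2-SVP in the gas phase, and a barrier is counted from the minimum at the reactant end of the path. On bonding, by bond order is meant the Wiberg bond order in the IAO basis.

B: Take a point in the middle of the stretch and look at the gap between C2 and N9.

A: The calculation finds that at 51% of the stretch of the path in which the bonds change the electronic energy at B3LYP-D3(BJ)/def2-SVP in the gas phase is 64.4 kcal/mol above the minimum at the reactant end of the path, with C2-N9 at 2.13 Å (bond order 0.57).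

B: Where on the stretch does that bond pass the midpoint of its change?

A: By the calculation, C2-N9 reaches half of its change at 42% of the stretch of the path in which the bonds change.

B: Now go on toward the open chain and watch the same distance at the top.

A: There the calculation finds that at 85% of the stretch of the path in which the bonds change the electronic energy at B3LYP-D3(BJ)/def2-SVP in the gas phase is 71.1 kcal/mol above the minimum at the reactant end of the path, with C2-N9 at 2.58 Å (bond order 0.23).

B: Is that point the saddle?

A: Yes, the transition state lies at 85% of the stretch of the path in which the bonds change. On its position, the blind forecast that the transition state would be late holds: judged by how far the bond changes have come, the transition state is late.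

B: And the course of the path as a whole?

A: On that, the forecast that the path would run in one stage holds: the path runs in one stage.

B: What does the climb come out as?

A: The calculation gives a 71.1 kcal/mol barrier in electronic energy above the minimum at the reactant end of the path at B3LYP-D3(BJ)/def2-SVP in the gas phase. On the same geometries it gives a 75.8 kcal/mol barrier in electronic energy above the minimum at the reactant end of the path at ωB97M-V/def2-TZVP//B3LYP-D3(BJ)/def2-SVP in the gas phase.

B: And the guessed height?

A: On the height, the blind forecast of 68.0 kcal/mol for the barrier in electronic energy above the minimum at the reactant end of the path at B3LYP-D3(BJ)/def2-SVP in the gas phase came out 3.1 kcal/mol too low.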